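Take the reaction as drawn: `CC(C)/[CH:5]=[S+:7]/[O-:9].C/[CH:4]=[CH:6]/C(F)(F)F>>CC(C)[C@H:5]1[S:7][O:9][C@H:4](C)[C@H:6]1C(F)(F)F`. What sits on the reacting atoms? On the left you have C5, which carries an isopropyl group and one hydrogen and is double-bonded to S7. S7 bears a formal positive charge and is bonded to O9, which bears a formal negative charge. In the second molecule, C4 and C6 share the double bond and each has one hydrogen; C4 carries a methyl group and C6 a trifluoromethyl group, and these two groups are drawn trans across that bond.

The step drawn here, read from left to right, is a 1,3-dipolar cycloaddition of a sulfine (a thiocarbonyl oxide) to an alkene. This sulfine has two forms, and this step starts from the one with the larger group on carbon across from the oxygen; its barrier and reaction energy count from that form alone.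

Which bonds change? Two bonds form: C5-C6 joins the sulfine carbon to the alkene carbon with the trifluoromethyl group, and O9-C4 joins the oxygen to the alkene carbon with the methyl group. C5-S7 drops to a single bond, and so does C4-C6. What do you have on the right? A neutral five-membered ring with S7 and O9 as neighbours, and with stereocentres drawn at C5, C4 and C6. And at the saddle point? There the reacting atoms form a ring of five atoms, and the shape is exo, with the methyl group as the reference group.

In this class two molecules meet at the saddle point; level, geometries and harmonic frequencies: B3LYP-D3(BJ)/def2-SVP; ideal gases, 298.15 K, 1 atm each; barriers count from the separated molecules. Zero-point energy, thermal enthalpy and entropy all change on the way up; the first two changes, and minus the temperature times the third, make the electronic barrier a free energy of activation. +15.4 kcal/mol: that is the correction of this step, whose barrier is 5.5 kcal/mol in electronic energy and 20.9 kcal/mol in free energy. Two molecules become one unit at the saddle point, so free motion turns into vibration: the entropy term alone comes to +14.7 kcal/mol. Four in five of 491 counted steps of the class show a correction from +14.0 kcal/mol to +15.8 kcal/mol, median +14.9 kcal/mol; this step's correction lies inside that range. Adding 14.9 kcal/mol to the electronic barrier of each of these steps gave the one in free energy to within 0.9 kcal/mol in at least four cases in five: the margin to keep. The rule's answer for this step is 20.4 kcal/mol, the calculated barrier 20.9 kcal/mol; they part by 0.5 kcal/mol: inside the margin. A basis as small as def2-SVP describes oxidised sulfur poorly. B3LYP-D3(BJ)/def2-SVP puts this step's electronic barrier too low: on the same geometries ωB97M-V/def2-TZVP gives 17.9 kcal/mol.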